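`COB(OC)[C@@H:7]1[CH:2]=[CH:5][CH2:6]1`

How high is the barrier of this step in two kinds of calculation, and what do I allow for on a next step of its class?

Let us start with what stands on the ring: a boron atom carrying two methoxy groups sits on C7 of the four-membered carbon ring in `COB(OC)[C@@H:7]1[CH:2]=[CH:5][CH2:6]1>>COB(OC)/[CH:7]=[CH:2]/[CH:5]=[CH2:6]`. As drawn, from left to right, this step is an electrocyclic ring opening of a cyclobutene.

Now take the ring atoms one at a time. C7 bears the boron, one hydrogen and its two ring neighbours, C2 and C6, and it is the one stereocentre of the reactant, `COB(OC)[C@@H:7]1[CH:2]=[CH:5][CH2:6]1`. C2 and C5 are the two alkene carbons of the ring, joined by a double bond, and each carries one hydrogen. C6 is a methylene carbon with two hydrogens, bonded to C5 and to C7. The boron group therefore stands directly on one end of the ring single bond that opens, and the other end of that bond is the methylene carbon. Boron has three neighbours, C7 and the two oxygens, and each oxygen carries a methyl group. No bond to boron or oxygen appears among the changes.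

Four bonds change, all among the four ring carbons. C7-C6 breaks. C7-C2 rises to a double bond. C5-C6 rises to a double bond. C2-C5 drops to a single bond.

The product, `[CH2:6]=[CH:5]/[CH:2]=[CH:7]/B(OC)OC`, is an open-chain diene with no ring. C7 now bears the boron group and one hydrogen on a double bond, and C6 is a terminal methylene. The boron group and C5 are drawn trans across the C7-C2 double bond.

On geometries from B3LYP-D3(BJ)/def2-SVP throughout: electronic energies in the gas phase, with barriers from the reactant at its lowest located minimum.

The barrier of this step: 31.0 kcal/mol at B3LYP/def2-SVP; 31.0 kcal/mol at B3LYP-D3(BJ)/def2-SVP; the move, 0.0 kcal/mol.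

Over 208 steps of the class, computed alike, that change has a median of -0.7 kcal/mol; its middle eight tenths run from -1.0 kcal/mol to +0.1 kcal/mol: this step lies inside that span.

For a next step of this class computed alike: add the class's median to the barrier at B3LYP/def2-SVP and allow for 0.8 kcal/mol: so near the sum came to the barrier at B3LYP-D3(BJ)/def2-SVP in eight of ten or more of these steps.

This step's own sum, 30.3 kcal/mol, misses its barrier at B3LYP-D3(BJ)/def2-SVP by 0.7 kcal/mol: within the allowance.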